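`[H]/N=[CH:8]/C.C[C:9](C)=[NH:2]`

Which bonds have to be made and broken, and what becomes of C9-N2? Read them off the reaction as drawn: `[H]/N=[CH:8]/C.C[C:9](C)=[NH:2]>>[H]/N=[C:8](/C)[NH:2][CH:9](C)C`. In this step a carbon-hydrogen bond forms, a carbon-nitrogen bond forms, a carbon-hydrogen bond breaks and a carbon-nitrogen double bond becomes a single bond; the steps of its class, steps that start from two molecules, taken from a public data set and computed anew, all share this pattern of bonds between the same elements. The class takes in which changing bonds share an atom and leaves out all else in a structure; in size the members go up to 9 non-hydrogen atoms.

Now put labels on that. What are you given? One molecule is a small imine, `[H]/N=[CH:8]/C`: C8 carries a methyl group and H8, and it is doubly bonded to a nitrogen that bears a hydrogen. Its partner is also an imine, `C[C:9](C)=[NH:2]`: C9 carries two methyl groups and is doubly bonded to N2, which bears one hydrogen. Both molecules are neutral as drawn. Compare C8 and C9: each is the carbon of a carbon-nitrogen double bond, but C8 has a hydrogen on it and C9 has none. What has to happen at C9? C9-H8 forms, and C9-N2 drops to a single bond. And at C8? C8-H8 breaks and N2-C8 forms. You have four atoms in play, and at the saddle point C8, H8, C9 and N2 form a ring of four atoms. In the product the new N2-C8 bond joins the two molecules: C8 bears N2 where it bore H8, C9 bears the former H8 beside its two methyl groups, and N2 bears C8, C9 and its hydrogen.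

One level throughout, B3LYP-D3(BJ)/def2-SVP, geometries and harmonic frequencies included; 298.15 K, ideal gases at 1 atm each; in this class two molecules meet at the saddle point; each barrier is taken from the separated molecules. To reach a free energy of activation the electronic barrier is corrected for zero-point energy, for thermal enthalpy and, through minus the temperature times its change, for entropy. This step's barrier goes from 68.6 kcal/mol in electronic energy to 79.5 kcal/mol in free energy: by +10.9 kcal/mol. +13.2 kcal/mol is the entropy term by itself: where two molecules moved and turned freely, one unit does so at the saddle point, and the rest has become vibration. 31 steps of the class are counted: their median correction is +11.3 kcal/mol, and four of five run from +10.3 kcal/mol to +13.1 kcal/mol; this step's correction lies inside that range. For a further step of the class: its electronic barrier plus 11.3 kcal/mol, margin 1.8 kcal/mol: enough in at least four of five counted steps. 68.6 kcal/mol plus 11.3 kcal/mol makes 79.9 kcal/mol; computed: 79.5 kcal/mol; the gap, 0.4 kcal/mol, lies inside the margin.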